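Start with the groups on the reacting atoms, and read them off this drawing: `COC(OC)[C:3](=[C:10]=[O:7])[C:4](C)=[O:6].CO[C:2]#[CH:5]>>COC(OC)[c:3]1[c:10](=[O:7])[cH:5][c:2](OC)[o:6][c:4]1C`. The step drawn here, read from left to right, is a [4+2] cycloaddition of an alpha-oxoketene with an alkyne to a 4H-pyran-4-one.

What does the oxoketene `COC(OC)[C:3](=[C:10]=[O:7])[C:4](C)=[O:6]` carry? Its central carbon, C3, has three neighbours: the carbon of a dimethoxymethyl group, the ketene carbon C10 and the acetyl carbon C4. C10 is doubly bonded to C3 and to O7, and it bears nothing else. C4 bears a methyl group and is doubly bonded to O6. So the atoms O6, C4, C3 and C10 stand in a row of four, with an oxygen at one end and the ketene carbon at the other.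

And the alkyne `[CH:5]#[C:2]OC`? It is methoxyacetylene: C2 bears a methoxy group, C5 bears a hydrogen, and a triple bond joins the two.

Which new bonds must appear? There are two. O6-C2 forms, which joins the acetyl oxygen to the alkyne carbon with the methoxy group. C10-C5 forms, which joins the ketene carbon to the alkyne carbon with the hydrogen.

What happens to the bonds already there? O6-C4 drops to a single bond, C3-C10 drops to a single bond, and C4-C3 rises to a double bond. The triple bond C2-C5 becomes a double bond. No bond breaks, and every atom of both molecules stays in the product.

That product, `CO[c:2]1[cH:5][c:10](=[O:7])[c:3](C(OC)OC)[c:4](C)[o:6]1`, has a new six-membered ring of C3, C10, C5, C2, O6 and C4, with O6 as its one ring oxygen. In it, C10 bears O7 as a carbonyl oxygen, C2 the methoxy group, C5 the hydrogen, C4 the methyl group and C3 the dimethoxymethyl group.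

B3LYP-D3(BJ)/def2-SVP, gas phase, for energies, geometries and harmonic frequencies alike; in this class two molecules meet at the saddle point, and both barriers count from the separated molecules. Vibrations keep half a quantum each even at absolute zero: the zero-point energy; its change on the way to the saddle point goes into the barrier. The barrier goes from 6.3 kcal/mol in electronic energy to 7.2 kcal/mol with zero-point energy: by +0.9 kcal/mol. Four in five of 239 counted reactions of the class show a correction from +0.7 kcal/mol to +1.3 kcal/mol, median +1.0 kcal/mol. A margin of 0.3 kcal/mol around the electronic barrier plus 1.0 kcal/mol took in at least four in five of these reactions: keep it for a further reaction. Here: 6.3 kcal/mol plus 1.0 kcal/mol makes 7.3 kcal/mol, against 7.2 kcal/mol computed: 0.1 kcal/mol apart, inside the margin.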